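`C/[CH:7]=[C:5](/O)[C@@H:4](N)[CH:1]=O`

We have one bond to make, C1-C7, and one to break, C4-C1, and the reaction on the board is `C/[CH:7]=[C:5](/O)[C@@H:4](N)[CH:1]=O>>C[C@@H:7]([CH:1]=O)/[C:5](O)=[CH:4]/N`. Let us read the left side slowly. The carbon chain runs from the methyl carbon through C7, C5 and C4 to C1. C4 carries the amino group, a hydrogen and the formyl carbon C1. Next to it stands C5, which bears the hydroxyl group and is double-bonded to C7, and C7 carries the methyl group and a hydrogen.

Now the right side. The chain is branched at C7, which bears the methyl group, a hydrogen, C1 and C5. C4 holds the amino group and a hydrogen. So the formyl group has moved from C4 to C7, across C5. The double bond changes place as well: C4-C5 rises to a double bond, and C5-C7 drops to a single bond. The hydroxyl group, the amino group and the methyl group all stay on the carbons that carried them. The drawn stereocentre sits at C4 on the left and at C7 on the right. In the calculation, the transition state has C1, C4, C5 and C7 in a ring of four atoms.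

That leaves three things open on the board. How high does the path climb to that transition state? Where does it lie in the stretch in which the bonds change? And do C1-C7 and C4-C1 change together or one after the other?

We need two conventions to talk about this. For the energies, barriers are counted from the minimum at the reactant end of the path; unless something else is named they are given in electronic energy, in the gas phase, at B3LYP-D3(BJ)/def2-SVP. For the bonds, the bond orders are of Wiberg's kind, in the IAO basis.

We look at the pair C1-C7 and C4-C1 in the molecule on the climb: at 2% of the stretch of the path in which the bonds change the electronic energy at B3LYP-D3(BJ)/def2-SVP in the gas phase is 16.2 kcal/mol above the minimum at the reactant end of the path, with C1-C7 at 2.54 Å (bond order 0.08), C4-C1 at 1.55 Å (0.90).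

Now the top of the climb, where the calculation finds a barrier in electronic energy above the minimum at the reactant end of the path at B3LYP-D3(BJ)/def2-SVP in the gas phase that comes to 47.6 kcal/mol. Beside it stands a barrier in electronic energy above the minimum at the reactant end of the path at ωB97M-V/def2-TZVP//B3LYP-D3(BJ)/def2-SVP in the gas phase that comes to 47.9 kcal/mol.

Next we place that saddle point on the path. The transition state lies at 47% of the stretch of the path in which the bonds change, and judged by how far the bond changes have come, the transition state is central. What of the profile as a whole? The path runs in one stage.

Now the two bonds, each taken by itself. C1-C7 is half changed at 47% of the stretch of the path in which the bonds change, and C4-C1 is half changed at 49% of that stretch.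

We walk on along the path and look again at C1, now with its two partners C4 and C7: at 50% of the stretch of the path in which the bonds change the electronic energy at B3LYP-D3(BJ)/def2-SVP in the gas phase is 47.0 kcal/mol above the minimum at the reactant end of the path, with C1-C7 at 1.87 Å (bond order 0.57), C4-C1 at 1.92 Å (0.45). At 50% of that stretch the path is not yet at its end: the energy there lies 53.9 kcal/mol above the minimum at the product end of the path. The step has a reaction energy in electronic energy between the minima at the two ends of the path at B3LYP-D3(BJ)/def2-SVP in the gas phase that comes to -6.9 kcal/mol.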